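Let us start with what the drawing shows. The diene `CO[C:5]1=[CH:7][CH:4]=[CH:6]C1` is a five-membered ring whose diene runs C5, C7, C4, C6. C5 carries the methoxy group, C6 carries a hydrogen, and a ring methylene joins C5 to C6. The partner `[CH2:1]=[C:2](Cl)C=O` has the double bond C2-C1. C2 bears both the chlorine and the aldehyde group, while C1 is a plain methylene end.

In the product `CO[C@:5]12[CH:7]=[CH:4][C@H:6]([CH2:1][C@@:2]1(Cl)C=O)C2` two new bonds stand: C5-C2 forms and C6-C1 forms. C7-C4 rises to a double bond. C5-C7 drops to a single bond, C4-C6 drops to a single bond, and C2-C1 drops to a single bond. The substituted carbon of one partner thus ends up joined to the substituted carbon of the other. At the saddle point the reacting atoms form a ring of six atoms, the approach is exo, and the aldehyde partner is s-cis.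

Now we ask: how high is the barrier of this step? And what do we mean by that number? From where do we count, and with which method on the same geometries?

We need a convention on the board: barriers are counted from the separated molecules; unless something else is named they are given in electronic energy, in the gas phase, at ωB97M-V/def2-TZVP//B3LYP-D3(BJ)/def2-SVP. With that in place, the saddle point shows a barrier of 8.8 kcal/mol in electronic energy above the separated molecules at ωB97M-V/def2-TZVP//B3LYP-D3(BJ)/def2-SVP in the gas phase.

The two molecules also form a complex on their way in, and that is another starting point for the count. From there the same saddle point has a barrier of 12.9 kcal/mol in electronic energy above the complex of the two partners at ωB97M-V/def2-TZVP//B3LYP-D3(BJ)/def2-SVP in the gas phase. How far apart do the two zeros lie at the level of the geometry itself? There, counted from the complex of the two partners the barrier in electronic energy at B3LYP-D3(BJ)/def2-SVP in the gas phase is 7.5 kcal/mol higher than counted from the separated molecules. The depth of the complex is no sharp number here: in a double-zeta basis close partners borrow each other's basis functions, and that lowers both the complex and the transition state by a few kcal/mol against the separated molecules.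

Next we keep every geometry and change only the method. Side by side, with the saddle point and the minima on both sides kept as optimised at B3LYP-D3(BJ)/def2-SVP, the barrier in electronic energy above the separated molecules in the gas phase comes to -0.1 kcal/mol at B3LYP-D3(BJ)/def2-SVP, -1.4 kcal/mol at PBE0-D3(BJ)/def2-SVP, 6.8 kcal/mol at ωB97X-D/6-311+G(d,p) and 8.8 kcal/mol at ωB97M-V/def2-TZVP. Against the geometry's own level, going from B3LYP-D3(BJ)/def2-SVP to PBE0-D3(BJ)/def2-SVP//B3LYP-D3(BJ)/def2-SVP, in electronic energy in the gas phase, lowers the barrier, counted from the separated molecules, by 1.3 kcal/mol. In the other direction, going from B3LYP-D3(BJ)/def2-SVP to ωB97X-D/6-311+G(d,p)//B3LYP-D3(BJ)/def2-SVP, in electronic energy in the gas phase, raises the barrier, counted from the separated molecules, by 6.9 kcal/mol.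

What does a surrounding medium do to the count? For acetonitrile we have two models. In one, going from the gas phase to a conductor-like polarizable continuum model of acetonitrile at B3LYP-D3(BJ)/def2-SVP, in electronic energy, moves the barrier, counted from the separated molecules, by 0.7 kcal/mol, which counts as about the same. In the other, going from the gas phase to the SMD (solvation model based on density) continuum model of acetonitrile at B3LYP-D3(BJ)/def2-SVP, in electronic energy, moves the barrier, counted from the separated molecules, by 0.1 kcal/mol, which counts as about the same. For toluene we have the same pair of models. With the first, going from the gas phase to a conductor-like polarizable continuum model of toluene at B3LYP-D3(BJ)/def2-SVP, in electronic energy, moves the barrier, counted from the separated molecules, by 0.3 kcal/mol, which counts as about the same. With the second, going from the gas phase to the SMD (solvation model based on density) continuum model of toluene at B3LYP-D3(BJ)/def2-SVP, in electronic energy, moves the barrier, counted from the separated molecules, by 0.6 kcal/mol, which counts as about the same.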